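The case is `C1CCCC[N:6](C1)CCN(C)S(c1ccc(Br)cc1)(=O)=O.[CH3:7][Br:9]>>C1CCC[N+:6]([CH3:7])(CC1)CCN(C)S(=O)(=O)c1ccc(cc1)Br.[Br-:9]`. The substrate holds a saturated ring of seven atoms, six of them carbon, and a sulfonamide nitrogen that bears a methyl group and a para-bromophenylsulfonyl group. N6 is the ring's nitrogen: it bears two ring carbons and a two-carbon chain that runs to the sulfonamide nitrogen. In the bromomethane, C7 bears three hydrogens and Br9. In the product, N6 bears four carbons and a formal positive charge, and Br9 stands alone as bromide. So N6-C7 forms and C7-Br9 breaks.

As drawn, the step is a halide displacement at carbon by a tertiary amine.

How high is the barrier of this step? Is that height one number, or does it change with the kind of energy and with the zero of the count?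

Energies are gas-phase electronic energy, counted from the separated molecules, except where stated. The origin of both geometries and energies is OrbMol v2, a neural network potential. The calculation places at the saddle point a barrier that comes to 20.8 kcal/mol in electronic energy above the separated molecules. The path started from one starting conformer.

The next kind of energy on hand is free energy. In the treatment of low modes after Grimme, each vibration's entropy lies between that of a harmonic oscillator and that of a free rotor, closer to the rotor the softer the vibration, while zero-point energy and enthalpy stay harmonic. With that treatment the same saddle point shows a barrier that comes to 35.4 kcal/mol in free energy (low modes treated after Grimme, at 298 K and 1 atm) above the separate molecules. In free energy, the barrier counted from the isolated molecules stands 14.6 kcal/mol above its value in electronic energy.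

From where is the barrier counted? A second zero is available: the minimum that the two partners form as a pair. The saddle point then bears a barrier that comes to 26.1 kcal/mol in electronic energy above the complex of both partners. Counting from the complex of the two partners instead of the isolated molecules puts 5.3 kcal/mol on the electronic barrier. The free-energy counterpart is a barrier that comes to 28.9 kcal/mol in free energy above the complex of the two partners. The potential imitates ωB97M-V/def2-TZVPD.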